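`c1(-n2ncc(=O)[nH]c2=O)ccc(c(c1)C)S([N:4]1[CH2:8][CH2:5][N:7]([CH2:3][CH2:1]1)[CH:6]=[O:2])(=O)=O`

We start at the board with the groups on the ring nitrogens: a formyl group on N7 and an aryl sulfonyl group on N4. Here is the molecule: `c1(-n2ncc(=O)[nH]c2=O)ccc(c(c1)C)S([N:4]1[CH2:8][CH2:5][N:7]([CH2:3][CH2:1]1)[CH:6]=[O:2])(=O)=O`. Read round the ring, the moving atoms are C8-C5-N7-C3-C1-N4, with N4 bonded back to C8. What happens here is a piperazine ring passing out of its chair. The ring holds the carbon-carbon bonds C1-C3 and C5-C8, and N7-C6 ties the formyl group to it. Structures and energies rest on OrbMol v2, which is a neural network potential.

The forecaster looked first at the ring nitrogens: N7 was expected to stay nearly planar throughout, its lone pair shared with the carbonyl, since the formyl plane could follow the ring, while N4, under the aryl sulfonyl group, seemed partly flattened but pliable. Soft torsions around both nitrogens and a chair already distorted at N7 suggested fewer eclipsing costs than in a plain six-membered carbon ring, and so a barrier a little under the all-carbon value. The costly step, the forecaster reasoned, lay in driving the torsions about C1-C3 and C5-C8 through near-eclipsed arrangements, since those bonds kept the full penalty. The sulfonyl group, roughly equatorial in the chair, seemed likely to meet a mild flagpole contact with ring hydrogens in the twist form, though it could tilt away and its oxygens could win back a little through electrostatic contact. The aryl and triazine-dione parts were taken for spectators. The end form was judged to be a twist-boat, a true but shallow minimum, clearly above the chair yet somewhat less so than in the carbon ring.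

Now the forecast meets the calculation. The ring starts as a chair and finishes as a boat-like form. The scale is gas-phase electronic energy, from the starting minimum, save where noted. We read off a barrier of 8.5 kcal/mol in electronic energy. A single initial conformer underlies the barrier. For the barrier in electronic energy the guess, 8.5 kcal/mol, equals what was computed. Beside it we write a barrier of 8.7 kcal/mol in free energy at 298 K, Grimme's treatment of low modes. The end lies 5.6 kcal/mol above the start in electronic energy. The guess of 4.5 kcal/mol for the end minus the start in electronic energy turned out 1.1 kcal/mol too low. In free energy at 298 K, the end minus the start is 5.3 kcal/mol. The boat-like form faces a barrier of 2.9 kcal/mol in electronic energy for the way back. The potential mimics ωB97M-V with def2-TZVPD. Along the path we track the ring nitrogens and the formyl group. The angle sum at N4 moves from about 350° through 346° at the saddle point to about 350°. The total of the bond angles around N7 goes from about 360° in the chair to 360° in the transition structure and to about 360° in the boat-like form. The twist about N7-C6 (zero when flat) is about 0° in the transition structure. Other ways out of this chair, and the other chair, were not computed.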